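I start with the drawing: `C[n:6]1[n:8][n:3][c:9](-c2ccccc2C2CCC2)[n:1]1>>C[N-:6][N+:1]#[C:9]c1ccccc1C1CCC1.[N:8]#[N:3]`. A methyl group sits on N6. An aryl ring sits on C9, and that ring carries a cyclobutyl group on the carbon next to its point of attachment. The ring that reacts has five members, four nitrogens and one carbon. The step drawn here, read from left to right, is a loss of dinitrogen from a 2,5-disubstituted tetrazole to a nitrile imine. Two bonds break: C9-N3 and N6-N8. N8 and N3 leave as dinitrogen. N6 keeps its methyl group and carries a negative formal charge. N1 carries a positive formal charge and stands between N6 and C9. C9 keeps its aryl ring. No bond of the cyclobutyl group changes as drawn.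

Now my questions. How high is the saddle point of this change? What number do I get in each kind of energy? What do other levels of theory give on the same structures? And where does the step end?

I fix my ground now: what follows is electronic energy at ωB97M-V/def2-TZVP on geometries from B3LYP-D3(BJ)/def2-SVP in the gas phase wherever nothing else is named, with each barrier counted from the reactant at its lowest located minimum. For this saddle point I write down a barrier in electronic energy above the reactant at its lowest located minimum at ωB97M-V/def2-TZVP//B3LYP-D3(BJ)/def2-SVP in the gas phase that comes to 49.4 kcal/mol.

I go through the kinds of energy one at a time. With zero-point energy included, I have a barrier in electronic energy with zero-point energy above the reactant at its lowest located minimum at ωB97M-V/def2-TZVP//B3LYP-D3(BJ)/def2-SVP in the gas phase that comes to 45.7 kcal/mol.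

The enthalpy of activation is the enthalpy of the saddle point minus the enthalpy of the reactant, with vibrational, rotational and translational heat terms counted at constant pressure. Here the calculation has a barrier in enthalpy above the reactant at its lowest located minimum at ωB97M-V/def2-TZVP//B3LYP-D3(BJ)/def2-SVP in the gas phase that comes to 46.3 kcal/mol.

The harmonic treatment gives a barrier in free energy (harmonic, 1 atm) above the reactant at its lowest located minimum at ωB97M-V/def2-TZVP//B3LYP-D3(BJ)/def2-SVP in the gas phase that comes to 45.1 kcal/mol. I switch the treatment of the low modes and note a barrier in free energy (low modes after Grimme, 1 atm) above the reactant at its lowest located minimum at ωB97M-V/def2-TZVP//B3LYP-D3(BJ)/def2-SVP in the gas phase that comes to 45.2 kcal/mol. Now the standard state. In the harmonic treatment I get a barrier in free energy (harmonic, 1 M) above the reactant at its lowest located minimum at ωB97M-V/def2-TZVP//B3LYP-D3(BJ)/def2-SVP in the gas phase that comes to 45.1 kcal/mol. With the low modes treated after Grimme, I get a barrier in free energy (low modes after Grimme, 1 M) above the reactant at its lowest located minimum at ωB97M-V/def2-TZVP//B3LYP-D3(BJ)/def2-SVP in the gas phase that comes to 45.2 kcal/mol.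

That settles the kinds of energy, so I turn to the level of theory. Keeping the structures of the saddle point and of the minima on both sides as B3LYP-D3(BJ)/def2-SVP gave them, the barrier in electronic energy above the reactant at its lowest located minimum in the gas phase is 42.2 kcal/mol at B3LYP-D3(BJ)/def2-SVP, 40.5 kcal/mol at B3LYP-D3(BJ)/6-31G(d), 50.2 kcal/mol at M06-2X/6-31G(d), 48.0 kcal/mol at PBE0-D3(BJ)/def2-TZVP and 49.4 kcal/mol at ωB97M-V/def2-TZVP.

I note the shifts one at a time: going from B3LYP-D3(BJ)/def2-SVP to B3LYP-D3(BJ)/6-31G(d)//B3LYP-D3(BJ)/def2-SVP, in electronic energy in the gas phase, lowers the barrier, counted from the reactant at its lowest located minimum, by 1.7 kcal/mol. Next, going from B3LYP-D3(BJ)/def2-SVP to M06-2X/6-31G(d)//B3LYP-D3(BJ)/def2-SVP, in electronic energy in the gas phase, raises the barrier, counted from the reactant at its lowest located minimum, by 8.0 kcal/mol. Then going from B3LYP-D3(BJ)/def2-SVP to PBE0-D3(BJ)/def2-TZVP//B3LYP-D3(BJ)/def2-SVP, in electronic energy in the gas phase, raises the barrier, counted from the reactant at its lowest located minimum, by 5.8 kcal/mol.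

Where does the step lead? The step has a reaction energy in electronic energy between the minima at the two ends of the path at B3LYP-D3(BJ)/def2-SVP in the gas phase that comes to 21.8 kcal/mol. It also has a reaction energy in electronic energy between the minima at the two ends of the path at ωB97M-V/def2-TZVP//B3LYP-D3(BJ)/def2-SVP in the gas phase that comes to 23.6 kcal/mol.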